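The reactant `CCCOCC` is an unsymmetrical ether, and the step concerns its ethyl side. With labels it is drawn as `CCC[O:9][CH2:3][CH3:1]`. C3 is bonded to the ether oxygen O9, to the methyl carbon C1 and to the hydrogen H3; the propyl chain sits on the other side of O9 and takes no part. On the product side stand methane, `[CH4:1]`, and a fragment `[CH-:3]=[O+:9]CCC` in which C3 keeps one hydrogen and its link to O9, drawn with a formal negative charge on carbon and a formal positive charge on oxygen. Reading the two sides against each other, C3-C1 breaks, C3-H3 breaks, and C1-H3 forms. The three reacting atoms C1, C3 and H3 make up a ring of three atoms at the transition state.

What would one expect from these structures alone? The forecaster reasoned that two bonds at a saturated carbon are given up while only one bond to hydrogen is made. It reasoned that donation from the oxygen lone pair to C3 would supply the rest of the compensation, so the step should cost a great deal of energy. The forecaster thought that the reverse reaction, insertion of the divalent carbon into a bond of methane, would still need a climb of its own. The barrier was therefore expected to lie above the products, and the transition state was expected to be late. On the sequence, the forecaster argued from the reverse insertion, in which the hydrogen should be engaged first and the carbon-carbon bond should close afterwards. Run backwards, the carbon-carbon bond would give way first while the hydrogen would still be held by C3. The hydrogen transfer was expected to be a separate event beyond the saddle point, so that the path would run in two stages through one transition state.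

Two conventions are needed for following the path: unless something else is named, an energy here is an electronic energy at B3LYP-D3(BJ)/def2-SVP in the gas phase, and a barrier is counted from the minimum at the reactant end of the path. Further, by bond order is meant the Wiberg bond order in the IAO basis, by charge the IAO charge.

Near the reactant end of the stretch the thing to look at is the position of the methyl carbon relative to C3 and to H3: the calculation gives that at 6% of the stretch of the path in which the bonds change the electronic energy at B3LYP-D3(BJ)/def2-SVP in the gas phase is 58.6 kcal/mol above the minimum at the reactant end of the path, with C1-H3 at 2.06 Å (bond order 0.01), C3-H3 at 1.09 Å (0.93), C3-C1 at 2.16 Å (0.85).

Where does the saddle point lie from there? According to the calculation, the transition state comes at 34% of the stretch of the path in which the bonds change. On this question, the blind forecast that the transition state would be late does not hold: judged by how far the bond changes have come, the transition state is early.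

The height of the saddle point comes out in the calculation as a barrier of 83.5 kcal/mol in electronic energy above the minimum at the reactant end of the path at B3LYP-D3(BJ)/def2-SVP in the gas phase. A single-point evaluation on the same geometries gives a barrier of 87.2 kcal/mol in electronic energy above the minimum at the reactant end of the path at ωB97M-V/def2-TZVP//B3LYP-D3(BJ)/def2-SVP in the gas phase. As to the height, the blind forecast of 88.0 kcal/mol for the barrier in electronic energy above the minimum at the reactant end of the path at B3LYP-D3(BJ)/def2-SVP in the gas phase came out 4.5 kcal/mol too high.

Beyond the saddle point the place of H3 between its two carbon partners is what to look at next: the calculation gives that at 51% of the stretch of the path in which the bonds change the electronic energy at B3LYP-D3(BJ)/def2-SVP in the gas phase is 78.2 kcal/mol above the minimum at the reactant end of the path, with C1-H3 at 1.16 Å (bond order 0.66), C3-H3 at 1.45 Å (0.29), C3-C1 at 2.36 Å (0.28).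

Do the bonds change one after the other? On the sequence, the blind forecast that C3-C1 would change before C1-H3 along the path has the numbers leaning in its favour: they put C3-C1 ahead, though not by enough on every measure for a firm call. On the form of the path as a whole, the forecast that the path would run in two stages does not hold: the path has a single stage.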